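For the step `C1C[N:2](CCC[CH2:7][Br:4])[C@]2(C1)[C@H]1C[C@H]3C[C@]2(C)C[C@@H](C1)C3>>C1[C@H]2C[C@@]3([C@]4([N+:2]5(CCC[CH2:7]5)CCC4)[C@H](C2)C[C@H]1C3)C.[Br-:4]`, how high is the barrier, and how long are the two changing bonds at the saddle point?

On seeing these structures the forecaster thought that N2 would attack C7 from the back and expel bromide. The drawing shows a displacement of bromide by an amine of the same chain, which closes a ring. Let us follow its reasoning patiently, because it works from the drawing alone. It reasoned that two neutral groups would become a cation and an anion. The forecaster argued that nothing in the gas phase would stabilize that developing charge. It expected only electrostatic attraction to the forming cationic centre to stabilize the leaving bromide. The forecaster concluded that the transition state should be late.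

Some features were expected to moderate the barrier. Bromide should help as a good leaving group. The forecaster judged C7 to be open to attack. The tether was expected to keep the ion pair close and the charge separation small. The large, polarizable cage should help to stabilize the positive charge.

Other features were expected to raise the barrier. The forecaster reasoned that forming a fourth bond at N2 would cost energy beside the quaternary carbon carrying the cage. It expected the four-carbon tether to bend the approach of N2 away from a straight line at some cost. The forecaster concluded with one figure for the barrier and one for each changing bond. With a late transition state, C7-Br4 should be strongly stretched. N2-C7 should be longer than in the product, though the forecaster expected much of that bond to be formed.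

Now let me answer you from the calculation. A neural network potential named OrbMol v2 gave both energies and geometries. As for the energies, gas-phase electronic energy is meant, measured from the minimum on the reactant side. The two sides of the step differ by a 4.6 kcal/mol reaction energy from start to end of the path, with the products together as an ion pair. The climb comes out as a 29.1 kcal/mol barrier. The blind guess of 23.0 kcal/mol for the barrier lay 6.1 kcal/mol too low. The path was followed from one starting conformer.

How far have the two bonds changed? GFN2-xTB yielded the bond orders, of Wiberg's kind. The transition state carries N2-C7 with a bond order of 0.32 in the transition structure and C7-Br4 with a bond order of 0.56. By these bond orders, the transition state lies earlier than the forecaster expected.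

Now for the lengths you asked about. The bond that forms is N2-C7. The product shows an N2-C7 separation of 1.51 Å at the path's product end, and the saddle point shows N2-C7 of length 2.04 Å at the saddle point. The forecast of 2.05 Å for N2-C7 was 0.01 Å too long.

The bond that breaks is C7-Br4. The reactant has C7-Br4 at 1.95 Å at the start of the path, and the saddle point has C7-Br4 measuring 2.48 Å at the saddle. The forecast of 2.55 Å for C7-Br4 came out 0.07 Å too long. The potential was built to copy ωB97M-V with def2-TZVPD. The uphill reaction energy belongs to the gas phase. A polar solvent stabilises the ammonium and bromide ions, and there such a ring closure runs downhill.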